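Notes for later, on what sits at the reacting atoms, straight off the drawing: `COC[NH+:9](COC)[BH3-:3].C[CH:7]=[O:1]>>COC[N:9](COC)[BH2:3].C[CH2:7][OH:1]`. As drawn, from left to right, this step is a transfer of two hydrogens from an amine borane to a carbonyl group.

Left side, two molecules. The amine borane `[BH3-:3][NH+:9](COC)COC` has two methoxymethyl groups and the hydrogen H9 on its nitrogen N9, which carries a formal plus charge. Its boron B3 carries a formal minus charge and three hydrogens, H3 among them. The partner is acetaldehyde `C[CH:7]=[O:1]`, where C7 is the carbonyl carbon, bearing a methyl group, and O1 is the carbonyl oxygen.

Right side, also two molecules. The aminoborane `[BH2:3][N:9](COC)COC` has neither formal charge left on N9 or B3, and it has lost the two named hydrogens. The other product is ethanol `C[CH2:7][OH:1]`, with O1 now a hydroxyl oxygen.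

Follow H3 through the drawing: B3-H3 breaks and H3-C7 forms, so the hydrogen from boron ends up on the carbonyl carbon. For H9, H9-N9 breaks and H9-O1 forms, so the hydrogen from nitrogen ends up on the carbonyl oxygen. That makes two bonds new and two gone. C7-O1 drops to a single bond, and C7 now holds the former H3 as a second hydrogen.

The level is B3LYP-D3(BJ)/def2-SVP in the gas phase, for geometries and harmonic frequencies too; in this class two molecules become two others; both reaction energies are differences between the separate, relaxed molecules of the two sides, product side less reactant side; free energies are for ideal gases at 298.15 K, each species at 1 atm. The electronic reaction energy of this step, -20.8 kcal/mol, becomes -19.4 kcal/mol in free energy: the correction amounts to +1.4 kcal/mol. This correction is made of +1.7 kcal/mol in zero-point energy and thermal enthalpy and -0.3 kcal/mol in the entropy term. Taking every class together, over 2,071 computed steps in which two molecules become two others, none larger than 23 non-hydrogen atoms, the corrections centre on a median of +1.9 kcal/mol, with four in five between +0.1 kcal/mol and +3.7 kcal/mol; a step of an unknown class can go by this: add 1.9 kcal/mol to its electronic reaction energy, give or take 1.8 kcal/mol. A step run backwards has the opposite correction, though, so that estimate holds only for steps like those counted. The 296 steps counted for this class have their median correction at +2.2 kcal/mol, and four in five of the corrections lie between +1.1 kcal/mol and +2.9 kcal/mol; this step's own correction lies inside that range. With the class known, add 2.2 kcal/mol to a further step's electronic reaction energy to get the one in free energy, with a margin of 1.1 kcal/mol, that range's farthest reach from its median; such a margin covers the correction alone and says nothing of how accurate either reaction energy is. On this step the coarser rule gives -18.9 kcal/mol against -19.4 kcal/mol computed: 0.5 kcal/mol apart, inside the coarser rule's margin of 1.8 kcal/mol. The class's rule on this step: -20.8 kcal/mol plus 2.2 kcal/mol gives -18.6 kcal/mol, 0.8 kcal/mol from the computed -19.4 kcal/mol, inside the class's margin of 1.1 kcal/mol; the nearer estimate is the coarser one.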